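In `Fc1ccc(/[CH:8]=[CH:2]\[CH2:4][N:5]=[N+:1]=[N-:6])cc1>>Fc1ccc([C@H:8]([N:6]=[N+:1]=[N-:5])[CH:2]=[CH2:4])cc1` one bond has to be made, N6-C8, and one has to be broken, N5-C4. As drawn, from left to right, this step is a [3,3]-sigmatropic shift of an allylic azide (Winstein rearrangement).

Reading across the arrow, the azide starts on the methylene carbon C4 at the end of the chain and finishes on C8, the carbon that carries the fluorophenyl ring. The nitrogen held to carbon at the start, N5, ends up as the free end of the azide. The free end at the start, N6, becomes the nitrogen bonded to carbon. The three nitrogens stay joined in one chain around N1 on both sides of the arrow. The carbon chain changes as well: C2-C8 drops to a single bond and C4-C2 rises to a double bond. In the product C8 holds four different groups: a hydrogen, the azide, the fluorophenyl ring and the new vinyl group built from C2 and C4. The ring and its fluorine look the same on both sides.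

Someone planning a synthesis has plain questions here. How high is the climb from the starting azide to the saddle point? Does that height stay put when the bare electronic energy gives way to the other kinds of energy a chemist works with? And where does the step land, compared with where it began?

One convention comes first: barriers are counted from the reactant at its lowest located minimum; unless something else is named they are given in electronic energy, in the gas phase, at ωB97M-V/def2-TZVP//B3LYP-D3(BJ)/def2-SVP. The calculation gives the step a barrier of 28.3 kcal/mol in electronic energy above the reactant at its lowest located minimum at ωB97M-V/def2-TZVP//B3LYP-D3(BJ)/def2-SVP in the gas phase.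

Now for the other kinds of energy, one at a time. Zero-point energy is the vibrational energy that a molecule keeps even at absolute zero. With that term included, the step shows a barrier of 26.7 kcal/mol in electronic energy with zero-point energy above the reactant at its lowest located minimum at ωB97M-V/def2-TZVP//B3LYP-D3(BJ)/def2-SVP in the gas phase. Next comes a barrier of 26.5 kcal/mol in enthalpy above the reactant at its lowest located minimum at ωB97M-V/def2-TZVP//B3LYP-D3(BJ)/def2-SVP in the gas phase. Free energy is what I plan a reaction with, and the harmonic treatment gives a barrier of 27.8 kcal/mol in free energy (harmonic, 1 atm) above the reactant at its lowest located minimum at ωB97M-V/def2-TZVP//B3LYP-D3(BJ)/def2-SVP in the gas phase. Handling the low modes after Grimme gives a barrier of 27.4 kcal/mol in free energy (low modes after Grimme, 1 atm) above the reactant at its lowest located minimum at ωB97M-V/def2-TZVP//B3LYP-D3(BJ)/def2-SVP in the gas phase.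

The standard state is the last thing to change. For the harmonic treatment that leaves a barrier of 27.8 kcal/mol in free energy (harmonic, 1 M) above the reactant at its lowest located minimum at ωB97M-V/def2-TZVP//B3LYP-D3(BJ)/def2-SVP in the gas phase. With the low modes after Grimme it leaves a barrier of 27.4 kcal/mol in free energy (low modes after Grimme, 1 M) above the reactant at its lowest located minimum at ωB97M-V/def2-TZVP//B3LYP-D3(BJ)/def2-SVP in the gas phase.

That leaves the far end of the path, the azide on C8. The step shows a reaction energy in electronic energy between the minima at the two ends of the path at ωB97M-V/def2-TZVP//B3LYP-D3(BJ)/def2-SVP in the gas phase that comes to 1.9 kcal/mol. The calculation also has a reaction energy in electronic energy between the minima at the two ends of the path at B3LYP-D3(BJ)/def2-SVP in the gas phase that comes to 3.0 kcal/mol.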